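Two bonds have to be made in `c1ccc([C:3]#[N+:7][S-:5])cc1.C[CH:9]=[CH2:2]>>C[C@H:9]1[S:5][N:7]=[C:3](c2ccccc2)[CH2:2]1`: C3-C2 forms and S5-C9 forms, and no bond is drawn as breaking. On the left, C3, N7 and S5 stand in a row, with the phenyl ring on C3, a formal plus on N7 and a formal minus on S5. In the partner, C2 is the methylene end and C9 carries the methyl group. C2-C9 drops to a single bond, and C3-N7, drawn triple on the left, is drawn double on the right. The drawn product has a five-membered ring and no formal charges. As drawn, from left to right, this step is a 1,3-dipolar cycloaddition of a nitrile sulfide to an alkene.

We have one set of geometries to work with. The saddle point and the minima on both sides are optimised at B3LYP-D3(BJ)/def2-SVP, and every other level on our board is a single point on those geometries. How high is the saddle point above the separated molecules? How far does that number differ from one level to another? And what does each level give for the reaction energy?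

To keep our bookkeeping straight, unless something else is named, an energy here is an electronic energy at B3LYP-D3(BJ)/def2-SVP in the gas phase and a barrier is counted from the separated molecules. We begin with the level of the geometry itself, which has a barrier that comes to 5.0 kcal/mol above the separated molecules, in electronic energy at B3LYP-D3(BJ)/def2-SVP in the gas phase. With the basis set swapped, we write down a barrier that comes to 5.2 kcal/mol above the separated molecules, in electronic energy at B3LYP-D3(BJ)/6-31G(d)//B3LYP-D3(BJ)/def2-SVP in the gas phase. A new name and a new basis set arrive on the third line of the board, which carries a barrier that comes to 6.3 kcal/mol above the separated molecules, in electronic energy at PBE0-D3(BJ)/def2-TZVP//B3LYP-D3(BJ)/def2-SVP in the gas phase. Another family enters with a barrier that comes to 8.8 kcal/mol above the separated molecules, in electronic energy at ωB97X-D/def2-SVP//B3LYP-D3(BJ)/def2-SVP in the gas phase. Its partner with the other basis set has a barrier that comes to 11.2 kcal/mol above the separated molecules, in electronic energy at ωB97X-D/def2-TZVP//B3LYP-D3(BJ)/def2-SVP in the gas phase. The last line on the board carries a barrier that comes to 9.7 kcal/mol above the separated molecules, in electronic energy at ωB97M-V/def2-TZVP//B3LYP-D3(BJ)/def2-SVP in the gas phase.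

Now the reaction energies, and we keep the lines in the same order. The level of the geometry gives a reaction energy of -44.9 kcal/mol between the separate, relaxed molecules of the two sides, in electronic energy at B3LYP-D3(BJ)/def2-SVP in the gas phase. Beside it we note a reaction energy of -45.7 kcal/mol between the separate, relaxed molecules of the two sides, in electronic energy at B3LYP-D3(BJ)/6-31G(d)//B3LYP-D3(BJ)/def2-SVP in the gas phase. The third line has a reaction energy of -52.5 kcal/mol between the separate, relaxed molecules of the two sides, in electronic energy at PBE0-D3(BJ)/def2-TZVP//B3LYP-D3(BJ)/def2-SVP in the gas phase. On the fourth we find a reaction energy of -51.9 kcal/mol between the separate, relaxed molecules of the two sides, in electronic energy at ωB97X-D/def2-SVP//B3LYP-D3(BJ)/def2-SVP in the gas phase. The fifth holds a reaction energy of -49.1 kcal/mol between the separate, relaxed molecules of the two sides, in electronic energy at ωB97X-D/def2-TZVP//B3LYP-D3(BJ)/def2-SVP in the gas phase. We close the column with a reaction energy of -52.4 kcal/mol between the separate, relaxed molecules of the two sides, in electronic energy at ωB97M-V/def2-TZVP//B3LYP-D3(BJ)/def2-SVP in the gas phase.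

Back to the barriers, where we now take each line against the first one on the board. For the swapped basis set, set against B3LYP-D3(BJ)/def2-SVP, B3LYP-D3(BJ)/6-31G(d)//B3LYP-D3(BJ)/def2-SVP moves the barrier, counted from the separated molecules, by 0.2 kcal/mol: the two values count as about the same; both barriers are in electronic energy in the gas phase. On the third line, set against B3LYP-D3(BJ)/def2-SVP, PBE0-D3(BJ)/def2-TZVP//B3LYP-D3(BJ)/def2-SVP raises the barrier, counted from the separated molecules, by 1.3 kcal/mol; both barriers are in electronic energy in the gas phase. Moving to the fourth, set against B3LYP-D3(BJ)/def2-SVP, ωB97X-D/def2-SVP//B3LYP-D3(BJ)/def2-SVP raises the barrier, counted from the separated molecules, by 3.8 kcal/mol; both barriers are in electronic energy in the gas phase. On the fifth, set against B3LYP-D3(BJ)/def2-SVP, ωB97X-D/def2-TZVP//B3LYP-D3(BJ)/def2-SVP raises the barrier, counted from the separated molecules, by 6.2 kcal/mol; both barriers are in electronic energy in the gas phase. And for the last line on our board, set against B3LYP-D3(BJ)/def2-SVP, ωB97M-V/def2-TZVP//B3LYP-D3(BJ)/def2-SVP raises the barrier, counted from the separated molecules, by 4.7 kcal/mol; both barriers are in electronic energy in the gas phase.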